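`N#CC[C:3]#[N+:8][S-:9].C[C:5](C)=[CH:4]CC#N`

Notes to self on this step, worked from the drawing outward.

Groups come first. In one partner, C3 carries a methylene that ends in a cyano group, and C3 is triple-bonded to N8. N8 has the formal plus charge. S9 is bonded to N8, stands at the end of that chain and has the formal minus charge. The other partner has its double bond between C4 and C5. C5 carries two methyl groups and no hydrogen. C4 carries one hydrogen and a methylene arm that ends in a second cyano group. The two alkene carbons are therefore drawn with different groups on them.

The reaction as drawn: `N#CC[C:3]#[N+:8][S-:9].C[C:5](C)=[CH:4]CC#N>>C[C:5]1(C)[S:9][N:8]=[C:3](CC#N)[C@H:4]1CC#N`.

As drawn, from left to right, this step is a 1,3-dipolar cycloaddition of a nitrile sulfide to an alkene.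

Now compare the two sides of the drawing. Two bonds form: C3-C4 forms, and S9-C5 forms. C4-C5 drops to a single bond. C3-N8 is drawn triple in the partner and double in the product. The product holds a five-membered ring with one sulfur and one nitrogen in it. Inside that ring, S9 stays bonded to N8, and C4 is drawn with one defined configuration. C5 now carries its two methyl groups, C4 and S9. The formal charges on N8 and S9 are gone from the drawing. Both cyano groups are drawn alike on the two sides, each at the end of its methylene.

A note on the numbers: what follows is electronic energy at B3LYP-D3(BJ)/def2-SVP in the gas phase wherever nothing else is named, with each barrier counted from the complex of the two partners. Bond orders are Wiberg bond orders in the IAO basis.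

Now along the path, from the two partners toward the ring. The atoms to look at are C3 and C4, then S9 and C5: 25% into the stretch of the path in which the bonds change, the electronic energy at B3LYP-D3(BJ)/def2-SVP in the gas phase stands at 16.0 kcal/mol above the complex of the two partners; C3-C4 is 2.34 Å long (bond order 0.21), S9-C5 is 2.86 Å long (0.18).

Where does the transition state lie? The transition state comes at 30% of the stretch of the path in which the bonds change.

How high is that saddle point? The calculation has a barrier in electronic energy above the complex of the two partners at B3LYP-D3(BJ)/def2-SVP in the gas phase that comes to 16.2 kcal/mol. Beside it stands a barrier in electronic energy above the complex of the two partners at ωB97M-V/def2-TZVP//B3LYP-D3(BJ)/def2-SVP in the gas phase that comes to 18.9 kcal/mol.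

How far have the two new bonds come at that saddle point? The two forming bonds have made 27% of their change in bond order at the transition state, on average: by that measure (under 40% early, over 60% late) it is early; where it lies on the way, in per cent of the stretch, is another measure. Along the path the bonds change in one stage.

Back to C3, C4, S9 and C5 once more: 100% into the stretch of the path in which the bonds change, the electronic energy at B3LYP-D3(BJ)/def2-SVP in the gas phase stands at 25.5 kcal/mol below the complex of the two partners; C3-C4 is 1.54 Å long (bond order 0.97), S9-C5 is 2.13 Å long (0.84).

The point at 100% of that stretch is not the path's end: its energy stands 9.0 kcal/mol above the minimum at the product end of the path. The step comes out with a -34.5 kcal/mol reaction energy in electronic energy between the minima at the two ends of the path at B3LYP-D3(BJ)/def2-SVP in the gas phase. On the same geometries the more reliable ωB97M-V/def2-TZVP gives this step a reaction energy of -44.7 kcal/mol.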